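`COC[NH+:6](COC)[BH3-:9].[CH2:3]=[O:5]`

H6-N6 breaks and H6-O5 forms, which moves H6 from nitrogen to oxygen; B9-H9 breaks and H9-C3 forms, which moves H9 from boron to carbon; and C3-O5 drops to a single bond. The reaction as drawn is `COC[NH+:6](COC)[BH3-:9].[CH2:3]=[O:5]>>COC[N:6](COC)[BH2:9].[CH3:3][OH:5]`. One reactant is `[BH3-][NH+](COC)COC`, labelled `COC[NH+:6](COC)[BH3-:9]`. Its nitrogen, N6, bears four substituents: H6, the boron atom B9 and two identical methoxymethyl groups. Each of these groups is joined to N6 through its methylene carbon, which stands between N6 and an ether oxygen, and that oxygen bears a methyl group. N6 has a formal positive charge. B9 has a formal negative charge and bears three hydrogens, H9 among them. The other reactant is formaldehyde, `C=O`, labelled `[CH2:3]=[O:5]`. Its carbon, C3, bears two hydrogens and is joined by a double bond to the terminal oxygen O5. One product is `BN(COC)COC`, labelled `COC[N:6](COC)[BH2:9]`. In it, N6 stays joined to B9, and both methoxymethyl groups stay on N6, each still attached through its methylene carbon. N6 now has three substituents and no formal charge. B9 is joined to N6 and to its two remaining hydrogens, and it also has no formal charge. The second product is methanol, `CO`, labelled `[CH3:3][OH:5]`. C3 now bears three hydrogens, the former H9 among them, and O5 bears the former H6. The ether oxygens and the methyl groups keep all their bonds, and both groups end up on the nitrogen of the boron-containing product.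

As drawn, this reaction is a transfer of two hydrogens from an amine borane to a carbonyl group; a card of that class is counted over 43 such reactions that we have computed ourselves, each with a path that joins its two ends; all of them pair ammonia borane or an amine borane with an aliphatic aldehyde. At ωB97M-V/def2-TZVP//B3LYP-D3(BJ)/def2-SVP in the gas phase, all energies are electronic; a barrier counts from the separated molecules. The card's barriers have a median of 2.9 kcal/mol; eight of ten lie between 0.8 kcal/mol and 5.4 kcal/mol. The card's test on itself: each member is left out in turn and given the median of the others; the mean absolute error is 1.8 kcal/mol, and 65% of the estimates lie within two kcal/mol. Made without this reaction, the estimate is 2.9 kcal/mol. Computed for this reaction itself, the barrier is 3.7 kcal/mol. This barrier lies inside the span in which eight of ten of the card's barriers lie. The estimate came out 0.8 kcal/mol too low, a miss smaller than the card's mean error of 1.8 kcal/mol. At the saddle point, H6-O5: between 1.33 Å and 1.41 Å in eight of ten of the card's reactions, 1.38 Å by the card's estimate, 1.45 Å in the calculation; H9-C3: between 1.36 Å and 1.42 Å in eight of ten of the card's reactions, 1.40 Å by the card's estimate, 1.37 Å in the calculation; H6-N6: between 1.13 Å and 1.16 Å in eight of ten of the card's reactions, 1.14 Å by the card's estimate, 1.11 Å in the calculation; B9-H9: between 1.35 Å and 1.38 Å in eight of ten of the card's reactions, 1.37 Å by the card's estimate, 1.38 Å in the calculation. Judged by how far the bond changes have come, the transition state is early.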